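`[H]/N=[CH:3]\[N:8](N)[C:4](N)=[CH2:7]`

C3-C7 forms and N8-C3 breaks in `[H]/N=[CH:3]\[N:8](N)[C:4](N)=[CH2:7]>>[H]/N=[CH:3]\[CH2:7]/[C:4](N)=[N:8]/N`. A carbon-carbon bond forms, a carbon-nitrogen bond breaks, a carbon-nitrogen single bond becomes a double bond and a carbon-carbon double bond becomes a single bond: this step and the other members of its class, steps that start from one molecule, taken from two public data sets and computed anew, share this pattern of bonds. For the class it counts which bonds change and which of them share an atom, nothing else in the molecule; no member has more than 10 non-hydrogen atoms.

The reactant has no ring. N8 is a nitrogen with three neighbours: C3, C4 and an amino group of its own, joined through a nitrogen-nitrogen bond. C3 is a carbon with one hydrogen, and its double bond runs to an imine nitrogen that carries a hydrogen. C4 bears a second amino group and is double-bonded to C7, a methylene end with two hydrogens. The atoms C3 and C7 stand at the two ends of the chain C3, N8, C4, C7, and in the reactant they share no bond. At the saddle point these reacting atoms form a ring of four atoms. C4-C7 drops to a single bond and N8-C4 rises to a double bond. The product is an open chain with C7 as a methylene carbon between C3 and C4. C3 now bears the imine unit and C7, C4 bears its amino group and the double bond to N8, and N8 has its amino group as its one other neighbour.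

The two barriers are taken from the minimum at the reactant end of the path; one level serves throughout, B3LYP-D3(BJ)/def2-SVP in the gas phase, for geometries and harmonic frequencies too; in this class one molecule passes through the saddle point. To the electronic barrier is added the change in zero-point energy, the energy that a molecule's vibrations keep even at absolute zero. This step's barrier is 47.8 kcal/mol in electronic energy and 45.7 kcal/mol with zero-point energy: a correction of -2.1 kcal/mol. 194 steps of the class are counted: their median correction is -2.3 kcal/mol, and four of five run from -3.1 kcal/mol to -1.6 kcal/mol; this step's correction lies inside that range. The rule to carry over: electronic barrier less 2.3 kcal/mol gives the barrier with zero-point energy, within 0.8 kcal/mol for at least four in five counted steps. Here: 45.5 kcal/mol with the median correction, 45.7 kcal/mol by the calculation: 0.2 kcal/mol apart, inside the margin.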